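On the left of `O=[C:5]1[CH2:3][CH2:6][C@@H:8]1c1ncco1>>O=[C:5]=[CH2:3].c1coc([CH:8]=[CH2:6])n1`, C5 carries the ketone oxygen and C8 carries an oxazole ring, attached through the oxazole carbon that lies between its nitrogen and its oxygen. C3 and C6 are plain methylene carbons, with two hydrogens each and no other group. C8 keeps one hydrogen and is a stereocentre as drawn, while C5 has no hydrogen at all. The oxazole group therefore stands right next to the carbonyl carbon, with only C8 between them. C3 is the neighbour of C5 on its other side. Going round the four-membered ring, the atoms run C5, C3, C6, C8 and back to C5.

The step drawn here, read from left to right, is a [2+2] cycloreversion of a cyclobutanone to a ketene and an alkene.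

Two bonds break, and they share no atom. C3-C6 breaks: this is the bond between the two methylene carbons, with only hydrogens and ring carbons on its ends. C8-C5 breaks as well: this is the bond between the carbon with the oxazole group and the carbonyl carbon. The other two ring bonds stay, and each ends up as a double bond. C3-C5 rises to a double bond, and this pair of carbons leaves as the ketene `[CH2:3]=[C:5]=O`. C5 still holds its oxygen and now stands in the middle of a chain of three atoms, with C3 as the methylene end. C6-C8 rises to a double bond, and this pair of carbons leaves as the alkene `[CH2:6]=[CH:8]c1ncco1`, with C6 as its methylene end and the oxazole group on C8.

The oxazole ring takes no direct part in these changes as drawn: its atoms keep their connections, and it stays attached to C8. In the alkene, C8 has only three neighbours, namely its hydrogen, C6 and the oxazole carbon, so the stereocentre of the reactant is gone. One molecule goes in, two come out, and the four carbons of the cyclobutanone end up as two pairs, one in each product.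

Energies are electronic, at B3LYP-D3(BJ)/def2-SVP in the gas phase, counted from the minimum at the reactant end of the path; how far a bond has come means the share made of its change in Wiberg bond order between the path's two ends. 49.1 kcal/mol is the barrier, +18.6 kcal/mol the reaction energy. The saddle point in numbers: C3-C6 2.33 Å (bond order 0.37) and C8-C5 1.90 Å (bond order 0.47). On the mean the two breaking bonds have come 55% of their way at the saddle point; the 32 steps of its class computed alike show a median of 52%, eight of ten between 49% and 56%: this step lies at the upper edge of that span. These steps split at their median reaction energy, +22.7 kcal/mol: the less uphill half has its saddle points at a median of 51%, the other half at 52%: in this class the two halves do not part clearly; this step is of the less uphill half. Three classes, computed alike and ordered by their median reaction energies, each with that median and, behind it, the median of how far the bonds have come at its saddle points: a 1,3-dipolar cycloaddition of a sulfine (a thiocarbonyl oxide) to an alkyne, 405 steps: -57.5 kcal/mol, 30%; a [2+2] cycloaddition of a ketene with a carbonyl compound to a beta-lactone, 342 steps: -30.7 kcal/mol, 34%; this step's class, 32 steps: +22.7 kcal/mol, 52%. Of every 100 steps of this step's class 97 have the bond in C3-C6's place further along at the saddle point, 0 the one in C8-C5's place, and in 3 the two are level or no call can be made; for this step no call can be made. At the more reliable ωB97M-V/def2-TZVP the median reaction energy for the 1,3-dipolar cycloaddition of a sulfine to an alkyne would be about -50 kcal/mol in place of -57.5 kcal/mol.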